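The bonds to be made and broken carry their labels in `COC(=O)[c:5]1[n:6][n:1][n:4](-c2ccccc2F)[n:3]1>>COC(=O)[C:5]#[N+:3][N-:4]c1ccccc1F.[N:6]#[N:1]`. As drawn, from left to right, this step is a loss of dinitrogen from a 2-substituted tetrazole to a nitrile imine.

What is the reactant? It is one molecule built on a five-membered ring of one carbon and four nitrogens. The ring runs C5, N6, N1, N4, N3 and back to C5, and the molecule as drawn carries no formal charge.

Which bonds are gone on the product side? C5-N6 and N4-N1 break. These two bonds lie in the ring, and with both of them gone the ring is open and the N1-N6 pair stands apart from the other ring atoms.

Which bonds are new? No two atoms are bonded on the product side that were not already neighbours in the ring. What is new lies in the drawing of two existing pairs: N1-N6 is a triple bond, and so is C5-N3.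

What are the two products? One is dinitrogen, made of N6 and N1 alone. The other is an open chain in which C5 is joined to N3 and N3 to N4, with a formal positive charge on N3 and a formal negative charge on N4.

What sits at the reacting atoms? C5 bears a methyl ester group, attached through its carbonyl carbon. N4 bears a phenyl ring with a fluorine on the ring carbon next to the one bonded to N4. N1, N3 and N6 bear no substituent.

The two levels differ in how the energy is computed, not in the structures: the geometries are those of B3LYP-D3(BJ)/def2-SVP; electronic energies in the gas phase are used throughout; by reaction energy is meant the difference between the separate, relaxed molecules of the two sides. This step's reaction energy reads 11.0 kcal/mol at B3LYP/def2-SVP and 14.7 kcal/mol at B3LYP-D3(BJ)/def2-SVP: a shift of +3.7 kcal/mol. Among the 274 steps counted for this class, the shift has its median at +3.6 kcal/mol; +2.9 kcal/mol to +4.3 kcal/mol holds eight of ten; this step is among those counted and lies inside that span. For a further step of this class, add 3.6 kcal/mol to the value at B3LYP/def2-SVP, and the result estimates that step's reaction energy at B3LYP-D3(BJ)/def2-SVP, allowing 0.7 kcal/mol (how far that span reaches from its median); the margin tells how well the one level can stand in for the other in this class, not how accurate either is. This step by the rule: 11.0 kcal/mol plus 3.6 kcal/mol comes to 14.6 kcal/mol; the value computed at B3LYP-D3(BJ)/def2-SVP is 14.7 kcal/mol; the difference, 0.1 kcal/mol, is inside the margin.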